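`C1[O:9][C@H:4]1[C@H:1]1C[O:3]1`

C1 and C4 each carry one hydrogen and belong to oxirane rings of their own, and a single carbon-carbon bond joins the two rings at exactly these atoms. O3 is the ring oxygen on C1 and O9 the ring oxygen on C4. A methylene carbon completes each ring and is the second neighbour of that ring's oxygen. The molecule carries no formal charge, and neither ring bears a substituent beyond the other ring. The reaction as drawn is `C1[O:9][C@H:4]1[C@H:1]1C[O:3]1>>C1[O:9][C@H:1]2C[O:3][C@@H:4]12`.

Two carbon-oxygen bonds form and two carbon-oxygen bonds break: this pattern the step shares with the other members of its class, steps that start from one molecule, all from two public data sets, all recomputed alike. Of a structure only the changing bonds, and which of them have an atom in common, decide on membership; 9 non-hydrogen atoms is the largest member's size.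

Which oxygen ends up where? In the ring of O9, O9-C4 breaks and O9-C1 forms. In the ring of O3, C1-O3 breaks and C4-O3 forms. Each oxygen passes from the carbon that holds it to the carbon at the other end of the joining bond.

What is new in the product? It has two four-membered rings, each of three carbons and one oxygen, and they share the carbon-carbon bond that joined the oxirane rings. C1 now bears O9 and the methylene carbon that is bonded to O3. C4 now bears O3 and the methylene carbon that is bonded to O9.

Barriers from the minimum at the reactant end of the path, in electronic energy, in the gas phase, on geometries optimised at B3LYP-D3(BJ)/def2-SVP.

This step's barrier is 89.3 kcal/mol at M06-2X/def2-TZVP and 79.5 kcal/mol at ωB97M-V/def2-TZVP: it moves by -9.8 kcal/mol. The class's own record, 127 steps computed alike: a median move of -5.4 kcal/mol, eight of ten from -6.3 kcal/mol to -3.8 kcal/mol: this step lies under the lower end of that span. The barrier at ωB97M-V/def2-TZVP of a next step computed alike is estimated by its barrier at M06-2X/def2-TZVP with the class's median added, give or take 1.6 kcal/mol: in the class itself that held for eight of ten or more of the steps. Left as it stands, this step's 89.3 kcal/mol at M06-2X/def2-TZVP lies 9.8 kcal/mol from its barrier at ωB97M-V/def2-TZVP; once the median is added the distance is 4.4 kcal/mol (the sum: 83.9 kcal/mol): outside the allowance. This step is itself among the 127 steps counted.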